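Groups on the reacting atoms, read off `C[C:8](C)=[CH:9]/[C:5](C)=[CH:2]/O>>C[C:8]1(C)[CH:9]2[CH:2](O)[C:5]21C`: C8 carries two methyl groups, C5 carries one methyl group, C2 carries a hydroxyl group and a hydrogen, and C9 carries a hydrogen. This step is classed by the bonds that change in it: two carbon-carbon bonds form and two carbon-carbon double bonds become single bonds; the other members are steps that start from one molecule, taken from a public data set and computed anew, that share this pattern. Membership goes by the changing bonds and by which of them share an atom, not by what else the molecule bears; the largest member has 9 non-hydrogen atoms.

The reactant is an open-chain dienol, a single molecule with two carbon-carbon double bonds, C8-C9 and C5-C2, linked by a single bond between C9 and C5. The hydroxyl group stands directly on the double bond at C2, and the far end of the chain is the dimethyl carbon C8. Nothing else takes part: no second molecule, and no hydrogen changes place. C5-C8 forms, tying the methyl-bearing carbon C5 to the dimethyl carbon. C2-C9 forms, tying the hydroxyl-bearing carbon to C9. C5-C2 drops to a single bond, and C8-C9 drops to a single bond. At the saddle point C2, C5, C8 and C9 form a ring of four atoms. What is new in the product is a bicyclic skeleton, two three-membered rings sharing one edge. C8 and C2 each end up bonded to both C5 and C9, C5 now has four carbon neighbours, and C9 has three carbon neighbours and its hydrogen.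

The geometries come from B3LYP-D3(BJ)/def2-SVP; the barriers, electronic energies in the gas phase, count from the minimum at the reactant end of the path. This step's barrier is 77.3 kcal/mol at B3LYP-D3(BJ)/def2-SVP and 71.5 kcal/mol at ωB97M-V/def2-TZVP: it moves by -5.8 kcal/mol. Of its class 53 steps are computed alike: for them that move has a median of +0.1 kcal/mol, and eight of ten lie between -5.1 kcal/mol and +2.6 kcal/mol: this step lies under the lower end of that span. In the median the class hardly moves, by +0.1 kcal/mol: what matters is the allowance; for a next step of this class computed alike, add the class's median to its barrier at B3LYP-D3(BJ)/def2-SVP and allow 5.2 kcal/mol either way for the barrier at ωB97M-V/def2-TZVP: in the class itself that held for eight of ten or more of the steps. Taken as it is, this step's barrier at B3LYP-D3(BJ)/def2-SVP misses the one at ωB97M-V/def2-TZVP by 5.8 kcal/mol; the sum with the median, 77.4 kcal/mol, is 5.9 kcal/mol off, outside the allowance; for this one step adding the median widens the miss. The 53 steps counted include this step.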